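Boron sits on the methylene end of the allyl chain, a methyl group on its far alkene carbon, and a difluoromethyl group next to the aldehyde carbon: `CO[B:4](OC)[CH2:3]/[CH:7]=[CH:5]\C.FC(F)[CH:1]=[O:9]>>CO[B:4](OC)[O:9][C@H:1](C(F)F)[C@H:5](C)[CH:7]=[CH2:3]`. The step drawn here, read from left to right, is an allylboration of an aldehyde.

In the boron compound, B4 carries two methoxy groups and the methylene carbon C3. C3 is joined to C7, and C7 is double-bonded to C5, which carries the methyl group. As drawn, the methyl group and C3 lie cis across that double bond. C7 and C5 each bear one hydrogen, and C3 bears two. In the aldehyde, the carbon C1 bears one hydrogen and the difluoromethyl group, and it is double-bonded to O9.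

Two bonds form and one breaks. C5-C1 forms, a new carbon-carbon bond between the methyl-bearing alkene carbon and the aldehyde carbon. B4-O9 forms, a new bond from boron to the aldehyde oxygen. C3-B4 breaks, and boron is lost from the carbon chain. Three other bonds change order: C7-C3 rises to a double bond, C5-C7 drops to a single bond, and O9-C1 drops to a single bond. At the saddle point the reacting atoms C1, O9, B4, C3, C7 and C5 form a ring of six atoms, in the shape of a boat.

In the product, C5 bears the methyl group, a hydrogen, C1 and a terminal vinyl group made of C7 and C3. C1 bears a hydrogen, the difluoromethyl group and O9. B4 bears three oxygens, O9 and those of the two methoxy groups. C1 and C5 are drawn as stereocentres.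

On geometries from B3LYP-D3(BJ)/def2-SVP throughout: electronic energies in the gas phase, with barriers from the separated molecules. At B3LYP-D3(BJ)/def2-SVP this step's barrier is 2.8 kcal/mol, at ωB97M-V/def2-TZVP 10.8 kcal/mol: a move by +8.0 kcal/mol. Among the 70 steps of its class computed alike the median move is +7.0 kcal/mol; between +5.5 kcal/mol and +8.9 kcal/mol lie eight of ten: this step lies inside that span. What to allow for on a next step of this class computed alike: 1.9 kcal/mol around the barrier at B3LYP-D3(BJ)/def2-SVP with the class's median added, as in eight of ten or more of these steps. This step's own sum, 9.8 kcal/mol, misses its barrier at ωB97M-V/def2-TZVP by 1.0 kcal/mol: within the allowance; without the median added the miss is 8.0 kcal/mol; this step is one of the 70 steps counted.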